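In `Fc1ccccc1-c1ccc[n:7][c:9]1[N:5]=[N+:2]=[N-:4]>>Fc1ccccc1-c1ccc[n:7]2[n:4][n:2][n:5][c:9]12`, the one bond that has to be made is N7-N4, which joins the pyridine ring nitrogen to the terminal nitrogen of the azide chain. The step drawn here, read from left to right, is an azide-tetrazole ring closure. The drawing marks no bond as broken. On the left stands one molecule, a pyridine whose ring carbon C9, next to N7, carries the azide group through N5, while the neighbouring ring carbon on the other side of C9 carries an ortho-fluorophenyl group. The azide chain runs from N5 through N2 to N4 and is drawn with two cumulated double bonds, a formal positive charge on N2 and a formal negative charge on N4. On the right stands one molecule again, a fused bicyclic compound in which a tetrazole ring and the six-membered pyridine ring share the atoms N7 and C9. The new five-membered ring consists of N7, N4, N2, N5 and C9, and four of these five atoms are nitrogen. N7 is bonded to two ring neighbours on the left and three on the right, and the open end N4 now has two bonded neighbours. The formal charges on N2 and N4 are gone from the drawing of the product. C9-N5, a single bond on the left, gains double-bond character in the new ring. N5-N2 and N2-N4, both drawn double in the azide, become bonds of that aromatic ring. Each reaction energy is the difference between the reactant and the product, each at its lowest located minimum: what the product side has, less what the reactant side has; throughout this class one molecule becomes another; the geometries, the harmonic frequencies and the energies all come from one level, B3LYP-D3(BJ)/def2-SVP in the gas phase. This step's reaction energy: -1.3 kcal/mol in electronic energy, 0.0 kcal/mol with zero-point energy; the correction is +1.3 kcal/mol. With the count of molecules unchanged no vibration is won from free motion or lost to it; each vibration holds zero-point energy even at absolute zero, and the correction comes from how stiff the vibrations are on either side. Leaving the class aside and counting all 14,077 computed steps in which one molecule becomes another, none larger than 26 non-hydrogen atoms, the correction has a median of 0.0 kcal/mol, and four in five lie between -0.9 kcal/mol and +1.8 kcal/mol; where no class is known, nothing is added to the electronic reaction energy; keep a margin of 1.8 kcal/mol. In this class by itself 401 steps are counted: a median correction of +1.0 kcal/mol, with four in five from +0.9 kcal/mol to +1.7 kcal/mol; the step told here stands inside that range. For a further step of the class: add 1.0 kcal/mol to its electronic reaction energy to obtain the one with zero-point energy; margin 0.7 kcal/mol, as far as that range reaches from the median; the margins told here describe the correction's spread, not the reaction energy's accuracy. Worked on this step, the rule by the count of molecules keeps -1.3 kcal/mol; computed: 0.0 kcal/mol; 1.3 kcal/mol apart, inside the count's margin of 1.8 kcal/mol. Worked with the class's median, -1.3 kcal/mol plus 1.0 kcal/mol comes to -0.3 kcal/mol, 0.3 kcal/mol from the computed 0.0 kcal/mol, inside the class's margin of 0.7 kcal/mol; on this step the class's rule is the closer of the two.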